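`[Cl:6][C:7][Cl:3].CC[C:5]#[C:1]C(=O)C(F)(F)F`

Question: which bonds are new and which are gone in the step from the carbene and the alkyne to the product?

An ethyl group sits on C5 and a carbonyl group bearing a trifluoromethyl group sits on C1 of the alkyne `CC[C:5]#[C:1]C(=O)C(F)(F)F`, while the two chlorine atoms Cl6 and Cl3 sit on C7 of the carbene `[Cl:6][C:7][Cl:3]`; the right side of the arrow holds `CC[C:5]1=[C:1](C(=O)C(F)(F)F)[C@@:7]1([Cl:6])[Cl:3]`.

As drawn, from left to right, this step is an addition of a singlet carbene to an alkyne (a cyclopropene forms).

The left side has two molecules. The carbene carbon C7 is drawn with two bonds and no formal charge. The alkyne is an open-chain ketone whose triple bond C5-C1 stands next to the carbonyl carbon. The right side is one molecule, with a three-membered ring of C1, C5 and C7. Two bonds are new there, and the two ends of the triple bond are unlike: the new bond C7-C5 ends at the carbon with the ethyl group, the new bond C7-C1 at the carbon with the carbonyl group. C5-C1 is drawn as a double bond in the ring: one of its three bonds is gone.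

Energies, geometries and harmonic frequencies alike come from B3LYP-D3(BJ)/def2-SVP, gas phase; a reaction energy here is the product side's energy less the reactant side's, taken between the separate, relaxed molecules of the two sides; throughout this class two molecules become one.

The correction of this step is +3.2 kcal/mol: its reaction energy is -71.2 kcal/mol in electronic energy and -68.0 kcal/mol with zero-point energy.

Joining two molecules into one turns part of their free motion into vibrations; each vibration holds zero-point energy even at absolute zero, and the product side carries more of that energy.

Over 22,029 computed steps of every class in which two molecules become one (up to 28 non-hydrogen atoms), the median of the corrections is +4.5 kcal/mol and four in five fall between +3.4 kcal/mol and +5.6 kcal/mol; for a similar step of a class not counted here: add 4.5 kcal/mol to its electronic reaction energy; margin 1.1 kcal/mol. That margin comes from the classes counted, most of them cycloadditions, and holds less often outside them.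

Counting this class alone, 239 steps give a median correction of +3.7 kcal/mol, four in five between +3.4 kcal/mol and +3.9 kcal/mol; the step told here stands under that range.

Knowing the class sharpens the estimate: add 3.7 kcal/mol to the electronic reaction energy of a further step to reach the one with zero-point energy, margin 0.3 kcal/mol, that range's farthest reach from its median; it is the correction's spread that the margin measures: how accurate the reaction energy is at this level is another matter.

For this step the coarser estimate is -66.7 kcal/mol, the computed value -68.0 kcal/mol: 1.3 kcal/mol away, outside the coarser rule's margin of 1.1 kcal/mol.

By the class's rule the estimate is -71.2 kcal/mol plus 3.7 kcal/mol, or -67.5 kcal/mol: a gap of 0.5 kcal/mol to the computed -68.0 kcal/mol, outside that rule's margin of 0.3 kcal/mol; of the two the class's rule lands nearer.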